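Notes to self on a forecast-versus-calculation check. The forecaster could see the drawn structures, the list of bonds that change, the level and the medium; it could see no energy, no length and no bond order from the calculation.

The reactant is `C/[C:1](N)=[N:9]/O[C:5](O)=[O:4]` and the product is `C[C:1]1(N)[O:4][C:5]2(O)O[N:9]21`. Reading the drawings: C5-N9 forms and C1-O4 forms. The double bond C1-N9 drops to a single bond, and so does C5-O4. In the product C1, O4, C5 and N9 make a four-membered ring. It shares the C5-N9 edge with a three-membered ring made of C5, N9 and the oxygen that already linked them.

Now the forecast. The forecaster reasoned that two small fused rings make a very costly skeleton. It reasoned that a thermal four-centre closure of two double bonds is unfavourable in itself, so the barrier should be large. The forecaster thought of N9 as the nucleophilic end, with its lone pair and its neighbouring carbon bearing an amino group. It thought of C5 as the electrophilic end, with three oxygens on it. The C5-N9 contact was therefore expected to be the tighter of the two forming bonds at the saddle point, with O4 expected only to begin swinging toward C1. The forecaster argued that the saddle point would already have to impose the ring geometry, so it should lie late. Both forming bonds were expected to sit within covalent range.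

On to the computed geometry. The optimised saddle point, where the reacting atoms form a ring of four, has C5-N9 measuring 1.48 Å at the transition state. On that contact, the forecast of 1.85 Å for C5-N9 was 0.37 Å too long. For reference, the finished bond is C5-N9 measuring 1.45 Å at the product end of the path. The other closing contact is C1-O4 measuring 1.96 Å at the transition state. The forecast of 2.05 Å for C1-O4 was 0.09 Å too long, which counts as a hit. In the finished ring the calculation has C1-O4 measuring 1.52 Å at the product end of the path.

How far have the bonds come? A definition is needed: by bond order is meant the Wiberg bond order in the IAO basis, by charge the IAO charge, at B3LYP-D3(BJ)/def2-SVP. By that count C5-N9 has made 89% of its change in bond order at the transition state, and C1-O4 has made 45% of its change in bond order. Averaged, the two forming bonds have made 67% of their change in bond order on average. As to where the saddle point sits, the blind forecast that the transition state would be late holds: this is a late transition state.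

Energies come next, with the convention stated once: what follows is electronic energy at ωB97M-V/def2-TZVP on geometries from B3LYP-D3(BJ)/def2-SVP in the gas phase wherever nothing else is named, with each barrier counted from the minimum at the reactant end of the path. The product end lies at a reaction energy of 48.1 kcal/mol in electronic energy between the minima at the two ends of the path at ωB97M-V/def2-TZVP//B3LYP-D3(BJ)/def2-SVP in the gas phase. The climb comes out as a barrier in electronic energy above the minimum at the reactant end of the path at ωB97M-V/def2-TZVP//B3LYP-D3(BJ)/def2-SVP in the gas phase that comes to 56.4 kcal/mol. For the height, the blind forecast of 42.0 kcal/mol for the barrier in electronic energy above the minimum at the reactant end of the path at ωB97M-V/def2-TZVP//B3LYP-D3(BJ)/def2-SVP in the gas phase was 14.4 kcal/mol too low.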